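Which groups sit on the reacting atoms? The step as drawn is `[N-:3]=[N+:1]=[O:6].Fc1ccc([C:7]#[CH:5])cc1>>Fc1ccc(-[c:7]2[n:3][n:1][o:6][cH:5]2)cc1`. As drawn, from left to right, this step is a 1,3-dipolar cycloaddition of nitrous oxide to an alkyne. C7, one alkyne carbon, bears a benzene ring with a fluorine para to the alkyne; C5, the other alkyne carbon, bears one hydrogen.

What stands at the ends of the other molecule? In `[N-:3]=[N+:1]=[O:6]` the chain runs from N3 through N1 to O6. N3 is the terminal nitrogen, with a formal negative charge. N1 is the central nitrogen, with a formal positive charge. O6 is the terminal oxygen, with no formal charge.

Which bonds change? Two new bonds join the molecules: O6-C5 forms at the hydrogen-bearing carbon, and N3-C7 forms at the aryl-bearing carbon. O6-N1 and N1-N3 are double bonds in the chain as drawn, and C5-C7 is a triple bond in the alkyne.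

What does the product hold? The ring drawn in `Fc1ccc(-[c:7]2[n:3][n:1][o:6][cH:5]2)cc1` has five members, three from the chain and two from the alkyne.

Every barrier is taken from the separated molecules; the level is B3LYP-D3(BJ)/def2-SVP throughout, and the kind of energy is electronic; the geometries are those optimised in the gas phase, and a solvent model enters by single-point energies on them. From the gas phase to a conductor-like polarizable continuum model of toluene this step's barrier goes from 24.4 kcal/mol to 25.6 kcal/mol; the shift with the change of medium is +1.2 kcal/mol. Across the 119 steps counted in this class, the median of the shifts is +1.0 kcal/mol, and +0.8 kcal/mol to +1.3 kcal/mol is the span of eight in ten; this step belongs to those counted and lies within that span. Where a further step of this class comes in, its barrier in the gas phase plus 1.0 kcal/mol stands for the one in the conductor-like model of toluene, in most cases within 0.3 kcal/mol, the farthest that the span runs from its median; the margin takes up the spread of the shift: how near a continuum model comes to a real solvent is another matter. This step's barrier by the rule is 24.4 kcal/mol plus 1.0 kcal/mol, which is 25.4 kcal/mol, beside 25.6 kcal/mol computed in the conductor-like model of toluene, and that leaves 0.2 kcal/mol, inside the margin; without the 1.0 kcal/mol of the rule the gap is 1.2 kcal/mol.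

How often such an estimate holds was counted on some computed cases of the class; for further cases it may hold less often.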